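`C[S@:9]([CH2:2][C:1](c1cccnc1)=[CH2:6])=[O:3]`

A methyl group and an oxygen sit on the sulfur S9 of the allylic sulfoxide; its third partner is the methylene carbon C2, which is joined to C1, and C1 carries a double bond to the methylene end C6 and a pyridine ring, attached through a ring carbon two bonds from the ring nitrogen: `C[S@:9]([CH2:2][C:1](c1cccnc1)=[CH2:6])=[O:3]>>C[S:9][O:3][CH2:6][C:1](c1cccnc1)=[CH2:2]`. The step drawn here, read from left to right, is a [2,3]-sigmatropic rearrangement of an allylic sulfoxide or selenoxide (the Mislow-Evans type). The sulfoxide is drawn with a defined configuration at S9. The product is a sulfenate ester, in which S9 carries the methyl group and O3. C6-O3 forms, and C2-S9 breaks. C1-C2 rises to a double bond, C6-C1 drops to a single bond, and S9-O3 drops to a single bond. C2 ends as a terminal methylene, and C6 ends as a methylene between O3 and C1. At the saddle point the reacting atoms C2, C1, C6, O3 and S9 form a ring of five atoms. The geometries are those optimised in the gas phase, and a solvent model enters by single-point energies on them; barriers are told in electronic energy, at B3LYP-D3(BJ)/def2-SVP; as its zero a barrier has the reactant at its lowest located minimum. The barrier of this step is 14.3 kcal/mol in the gas phase, 16.6 kcal/mol in a conductor-like polarizable continuum model of acetonitrile, a shift of +2.3 kcal/mol with the change of medium. Across the 157 steps counted in this class, the shift of the barrier has +2.8 kcal/mol as its median and +1.9 kcal/mol to +3.4 kcal/mol as the span of eight in ten; this step is one of the counted; it lies within that span. When a further step of the class is taken up, to get the barrier in the conductor-like model of acetonitrile, add 2.8 kcal/mol to the one in the gas phase; the margin that goes with the estimate is 0.9 kcal/mol (so far does the span reach from its median); that margin is on the change of medium alone. For the step at hand, 14.3 kcal/mol plus 2.8 kcal/mol gives 17.1 kcal/mol, beside 16.6 kcal/mol computed in the conductor-like model of acetonitrile, a distance of 0.5 kcal/mol, inside the margin; the barrier in the gas phase, left as it is, lies 2.3 kcal/mol from the value computed in the conductor-like model of acetonitrile. B3LYP-D3(BJ)/def2-SVP puts this step's gas-phase barrier too low: on the same geometries ωB97M-V/def2-TZVP gives 26.4 kcal/mol.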